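The question is how high the barrier of the step `COC(OC)[C:6]1=[CH:8][C:7](=[O:1])[C:5](=[O:10])[O:4]1>>COC(OC)[C:6]([CH:8]=[C:7]=[O:1])=[O:4].[C-:5]#[O+:10]` stands, and what number each level of theory gives for it.

The reactant is a five-membered ring. C6 carries the dimethoxymethyl group and is double-bonded to C8, the one ring carbon with a hydrogen. C7 bears the carbonyl oxygen O1, C5 bears the carbonyl oxygen O10, and O4 links C5 to C6. Two bonds must break, O4-C5 and C5-C7, and both sit at C5, so C5 and O10 leave as carbon monoxide. The atoms O4, C6, C8, C7 and O1 stay in an open chain, with the dimethoxymethyl group still on C6. O4-C6 rises to a double bond, C7-C8 rises to a double bond, C5-O10 rises to a triple bond, and C8-C6 drops to a single bond. As drawn, from left to right, this step is a loss of carbon monoxide from a furan-2,3-dione to an alpha-oxoketene.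

The forecaster reasoned that both breaking bonds were reasonably strong. It reasoned that the electrons would have to reorganise across the whole ring at once. The growing stability of the departing carbon monoxide should ease the climb. The dimethoxymethyl group was thought to change little. For the energy of the step, the forecaster reasoned that two sigma bonds would go and only two pi bonds would come in return. The stability of carbon monoxide and the conjugation of the open chain should offset part of that. The forecaster concluded that the step would be uphill.

The level is ωB97M-V/def2-TZVP//B3LYP-D3(BJ)/def2-SVP in the gas phase and the energies are given in electronic energy, unless something else is named; a barrier is counted from the reactant at its lowest located minimum. For this saddle point the calculation finds a 26.9 kcal/mol barrier in electronic energy above the reactant at its lowest located minimum at ωB97M-V/def2-TZVP//B3LYP-D3(BJ)/def2-SVP in the gas phase. The blind forecast of 32.0 kcal/mol for the barrier in electronic energy above the reactant at its lowest located minimum at ωB97M-V/def2-TZVP//B3LYP-D3(BJ)/def2-SVP in the gas phase lies 5.1 kcal/mol over the calculated value.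

The next matter is the level of theory. Keeping the structures of the saddle point and of the minima on both sides as B3LYP-D3(BJ)/def2-SVP gave them, the barrier in electronic energy above the reactant at its lowest located minimum in the gas phase is 25.7 kcal/mol at B3LYP-D3(BJ)/def2-SVP, 22.7 kcal/mol at B3LYP-D3(BJ)/def2-TZVP, 27.6 kcal/mol at ωB97X-D/6-311+G(d,p), 28.3 kcal/mol at ωB97X-D/def2-TZVP and 26.9 kcal/mol at ωB97M-V/def2-TZVP. Set against the geometry's own level, in electronic energy in the gas phase, the change from B3LYP-D3(BJ)/def2-SVP to B3LYP-D3(BJ)/def2-TZVP//B3LYP-D3(BJ)/def2-SVP lowers the barrier, counted from the reactant at its lowest located minimum, by 3.0 kcal/mol. With the same starting point, in electronic energy in the gas phase, the change from B3LYP-D3(BJ)/def2-SVP to ωB97X-D/6-311+G(d,p)//B3LYP-D3(BJ)/def2-SVP raises the barrier, counted from the reactant at its lowest located minimum, by 1.9 kcal/mol. In the third comparison, in electronic energy in the gas phase, the change from B3LYP-D3(BJ)/def2-SVP to ωB97X-D/def2-TZVP//B3LYP-D3(BJ)/def2-SVP raises the barrier, counted from the reactant at its lowest located minimum, by 2.6 kcal/mol.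

That leaves where the step leads. The path ends at a reaction energy of 10.8 kcal/mol in electronic energy between the minima at the two ends of the path at ωB97M-V/def2-TZVP//B3LYP-D3(BJ)/def2-SVP in the gas phase. Its two ends also show a reaction energy of 15.8 kcal/mol in electronic energy between the minima at the two ends of the path at B3LYP-D3(BJ)/def2-SVP in the gas phase. The parted products give a reaction energy of 11.4 kcal/mol in electronic energy between the separate, relaxed molecules of the two sides at ωB97M-V/def2-TZVP//B3LYP-D3(BJ)/def2-SVP in the gas phase. The blind forecast of 7.0 kcal/mol for the reaction energy in electronic energy between the separate, relaxed molecules of the two sides at ωB97M-V/def2-TZVP//B3LYP-D3(BJ)/def2-SVP in the gas phase lies 4.4 kcal/mol under the calculated value.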